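In `[BH3-:8][NH3+:1].CC(=O)OCC/[CH:5]=[N:2]/C>>[BH2:8][NH2:1].CC(=O)OCC[CH2:5][NH:2]C`, a methyl group sits on N2, and C5 carries one hydrogen and a chain of two methylene groups that ends at the oxygen of an acetate ester. The step drawn here, read from left to right, is a transfer of two hydrogens from an amine borane to an imine. The amine borane `[BH3-:8][NH3+:1]` has a single bond between B8 and N1, a negative formal charge on B8 and a positive one on N1; B8 bears three hydrogens, among them H8, and N1 bears three, among them H1. The imine `C/[N:2]=[CH:5]/CCOC(C)=O` has its double bond between C5 and N2. H1 leaves N1 and passes to N2: H1-N1 breaks and H1-N2 forms. H8 leaves B8 and passes to C5: B8-H8 breaks and H8-C5 forms. C5-N2 drops to a single bond. In the product `[BH2:8][NH2:1]`, B8 and N1 each bear two hydrogens and no formal charge. In the amine `C[NH:2][CH2:5]CCOC(C)=O`, C5 bears two hydrogens and N2 bears one. Every structure stays as optimised in the gas phase; a solvent model changes the energy alone; every barrier here is an electronic energy at B3LYP-D3(BJ)/def2-SVP; as its zero a barrier has the separated molecules. From the gas phase to a conductor-like polarizable continuum model of toluene this step's barrier goes from 3.1 kcal/mol to 8.7 kcal/mol: the change of medium shifts the barrier by +5.6 kcal/mol. Across the 117 steps counted in this class, the barrier shifts by a median of +5.2 kcal/mol, in eight of ten steps by +3.7 kcal/mol to +6.1 kcal/mol; this step, itself counted, lies within that span. Should a further step of the class come up, its barrier in the gas phase plus 5.2 kcal/mol stands for the one in the conductor-like model of toluene, in most cases within 1.5 kcal/mol, the farthest that the span runs from its median; the margin tells how well the one medium's barrier can stand in for the other's, nothing on the continuum model's accuracy. Worked through for this step, 3.1 kcal/mol plus 5.2 kcal/mol equals 8.3 kcal/mol, while the conductor-like model of toluene gives 8.7 kcal/mol; the gap, 0.4 kcal/mol, lies inside the margin; without the 5.2 kcal/mol of the rule the gap is 5.6 kcal/mol.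

How often such an estimate holds was counted on some computed cases of the class; for further cases it may hold less often.

This step's gas-phase barrier is better taken from ωB97M-V/def2-TZVP, which on the same geometries gives 11.3 kcal/mol.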